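`F[C:4]([CH:1]=[CH2:7])=[CH2:5].c1coc(C[CH:3]=[O:2])c1`

The halogen stands on C4 in both reactions, drawn for fluorine as `F[C:4]([CH:1]=[CH2:7])=[CH2:5].c1coc(C[CH:3]=[O:2])c1>>F[C:4]1=[CH:1][CH2:7][O:2][C@H:3](Cc2ccco2)[CH2:5]1` and for bromine as `Br[C:4]([CH:1]=[CH2:7])=[CH2:5].c1coc(C[CH:3]=[O:2])c1>>Br[C:4]1=[CH:1][CH2:7][O:2][C@H:3](Cc2ccco2)[CH2:5]1`. The aldehyde `[O:2]=[CH:3]Cc1ccco1` is common to the pair, and its carbonyl carbon C3 carries the furylmethyl group. The halogen is the one change. C4 takes part in neither new bond, but it is bonded directly to C5, a diene end that must bond to C3. The two bonds that form are C5-C3 and C7-O2, and they close a six-membered ring containing oxygen. As drawn, C3-O2 drops to a single bond, C5-C4 and C1-C7 drop to single bonds, and C4-C1 rises to a double bond.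

The forecaster reasoned that the carbonyl would be a poor dienophile and that the barrier would depend on how well the diene could push electron density toward C3. It reasoned that positive character would spread over C4, C1 and C7 as C5-C3 developed. The forecaster expected fluorine to withdraw strongly and to leave the diene a weaker nucleophile. The forecaster thought that bromine would withdraw less and would spread the charge at C4 more comfortably. The forecaster expected the bromo member to have the lower barrier. It reasoned that the gap would stay limited because the halogen would sit on no bond-forming atom and because fluorine's donation would offset part of its withdrawal.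

Unless something else is named, barriers are counted from the separated molecules and given in electronic energy, in the gas phase, at ωB97M-V/def2-TZVP//B3LYP-D3(BJ)/def2-SVP. Now the order of the two members. The blind forecast that the bromo member would have the lower barrier holds: the barrier in electronic energy above the separated molecules at ωB97M-V/def2-TZVP//B3LYP-D3(BJ)/def2-SVP in the gas phase for the fluoro member, 23.8 kcal/mol, is higher than that for the bromo member, 22.4 kcal/mol. On the size of the gap, the blind forecast of 1.5 kcal/mol for the gap by which the bromo member would lie below the other, both barriers taken in electronic energy above the separated molecules at ωB97M-V/def2-TZVP//B3LYP-D3(BJ)/def2-SVP in the gas phase, came out 0.1 kcal/mol too large, which counts as a hit. In the calculation, the barrier in electronic energy above the separated molecules at ωB97M-V/def2-TZVP//B3LYP-D3(BJ)/def2-SVP in the gas phase of the fluoro member lies 1.4 kcal/mol above that of the bromo member.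

C5 is bonded to the halogen's carbon. The next bond to ask about is C5-C3. C5-C3 at the transition state of the fluoro member, 2.03 Å, is shorter than that bond at the transition state of the bromo member, 2.07 Å. The other new bond is C7-O2. The fluoro member has C7-O2 at 2.05 Å at the transition state of the fluoro member, and the bromo member has C7-O2 at 2.02 Å at the transition state of the bromo member.

Lengths are one measure of these two bonds, and bond orders are another. By bond order is meant the Wiberg bond order in the IAO basis, at B3LYP-D3(BJ)/def2-SVP. On that measure, the two members are about the same in the share of its change in bond order that C5-C3 has made and the share of its change in bond order that C7-O2 has made, all at the transition state. The transition state is central in both members.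

The step ends at the ring products `FC1=CCO[C@H](Cc2ccco2)C1` and `BrC1=CCO[C@H](Cc2ccco2)C1`. For these, the reaction energy in electronic energy between the separate, relaxed molecules of the two sides at ωB97M-V/def2-TZVP//B3LYP-D3(BJ)/def2-SVP in the gas phase for the bromo member, -31.0 kcal/mol, is lower than that for the fluoro member, -29.6 kcal/mol.

For comparison, the barrier in electronic energy above the separated molecules at B3LYP-D3(BJ)/def2-SVP in the gas phase for the bromo member, 17.0 kcal/mol, is lower than that for the fluoro member, 19.4 kcal/mol.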